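`C/[CH:3]=[CH:7]\[CH:8]=[CH2:9].O=C[CH:6]=[CH2:2]`

Notes to self, cycloaddition of a diene and an enal. The ring in which the bonds change runs C3, C7, C8, C9, C2, C6: at the saddle point the reacting atoms form a ring of six atoms, in the endo arrangement with the diene s-cis. The diene is `C/[CH:3]=[CH:7]\[CH:8]=[CH2:9]`, with a methyl group on C3 and a free methylene end at C9. The partner is `O=C[CH:6]=[CH2:2]`, where C6 carries the aldehyde group and C2 is the methylene end. The product is `C[C@H:3]1[CH:7]=[CH:8][CH2:9][CH2:2][C@@H:6]1C=O`, a cyclohexene with the methyl group and the aldehyde group on neighbouring ring carbons.

Reading the bonds off the drawings: C9-C2 forms and C3-C6 forms. C9-C8 drops to a single bond, C7-C3 drops to a single bond and C2-C6 drops to a single bond. C8-C7 rises to a double bond. Two new bonds, three double bonds given up, one double bond made.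

The saddle point and the minima on both sides were optimised at B3LYP-D3(BJ)/def2-SVP in the gas phase. Every other level is a single point on those geometries. Open questions: how high is the barrier at the geometry's own level? What does each of the other three levels give for the same structures? How does the reaction energy come out at each of them?

Convention, so I remember it when I reread this: what follows is electronic energy at B3LYP-D3(BJ)/def2-SVP in the gas phase wherever nothing else is named, with each barrier counted from the separated molecules.

Barriers, beginning with the geometry's own level, where the optimised structures yield a barrier of 14.8 kcal/mol in electronic energy above the separated molecules at B3LYP-D3(BJ)/def2-SVP in the gas phase. Next level on the same structures: I get a barrier of 24.7 kcal/mol in electronic energy above the separated molecules at B3LYP/def2-SVP//B3LYP-D3(BJ)/def2-SVP in the gas phase. Then comes a barrier of 18.8 kcal/mol in electronic energy above the separated molecules at ωB97X-D/def2-SVP//B3LYP-D3(BJ)/def2-SVP in the gas phase. The fourth entry is a barrier of 22.3 kcal/mol in electronic energy above the separated molecules at ωB97M-V/def2-TZVP//B3LYP-D3(BJ)/def2-SVP in the gas phase.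

Reaction energies, same order of levels. The geometry's own level has a -43.3 kcal/mol reaction energy in electronic energy between the separate, relaxed molecules of the two sides at B3LYP-D3(BJ)/def2-SVP in the gas phase. The second level has a -34.9 kcal/mol reaction energy in electronic energy between the separate, relaxed molecules of the two sides at B3LYP/def2-SVP//B3LYP-D3(BJ)/def2-SVP in the gas phase. For the third, the computed value is a -51.4 kcal/mol reaction energy in electronic energy between the separate, relaxed molecules of the two sides at ωB97X-D/def2-SVP//B3LYP-D3(BJ)/def2-SVP in the gas phase. The fourth comes out as a -44.6 kcal/mol reaction energy in electronic energy between the separate, relaxed molecules of the two sides at ωB97M-V/def2-TZVP//B3LYP-D3(BJ)/def2-SVP in the gas phase.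

Now the shifts against the geometry's own level, again in that order. Going from B3LYP-D3(BJ)/def2-SVP to B3LYP/def2-SVP//B3LYP-D3(BJ)/def2-SVP, in electronic energy in the gas phase, raises the barrier, counted from the separated molecules, by 9.9 kcal/mol. Going from B3LYP-D3(BJ)/def2-SVP to ωB97X-D/def2-SVP//B3LYP-D3(BJ)/def2-SVP, in electronic energy in the gas phase, raises the barrier, counted from the separated molecules, by 4.1 kcal/mol. Going from B3LYP-D3(BJ)/def2-SVP to ωB97M-V/def2-TZVP//B3LYP-D3(BJ)/def2-SVP, in electronic energy in the gas phase, raises the barrier, counted from the separated molecules, by 7.5 kcal/mol.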